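`Fc1cccc(/[CH:3]=[CH:6]/[CH2:9][N:5]=[N+:1]=[N-:7])c1`

The bond to be made is N7-C3 and the bond to be broken is N5-C9, in the reaction `Fc1cccc(/[CH:3]=[CH:6]/[CH2:9][N:5]=[N+:1]=[N-:7])c1>>Fc1cccc([C@@H:3]([N:7]=[N+:1]=[N-:5])[CH:6]=[CH2:9])c1`. The step drawn here, read from left to right, is a [3,3]-sigmatropic shift of an allylic azide (Winstein rearrangement).

Take the reactant along its chain, beginning at the far nitrogen. N7 is joined to the central nitrogen N1, N1 is joined to N5, and N5 is bonded to the methylene carbon C9. C9 is bonded to C6, C6 is doubly bonded to C3, and C3 carries the benzene ring with its fluorine. The six atoms N7, N1, N5, C9, C6 and C3 thus form an open chain in that order. The new bond joins the two ends of this chain, and the bond that breaks lies at its middle. C6-C3 drops to a single bond and C9-C6 rises to a double bond, so C9 is a methylene end of a double bond in the product. C3 there carries four different groups: hydrogen, the benzene ring, N7 and C6. As drawn, the nitrogen chain has two double bonds on both sides, with the formal positive charge on N1. The formal negative charge stands on N7 in the reactant and on N5 in the product. The benzene ring and its fluorine lie outside all these changes.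

The drawings leave three matters open: the height of the barrier, the place of the transition state on the path, and the order in which N7-C3 and N5-C9 change. In what follows, barriers are counted from the minimum at the reactant end of the path; unless something else is named they are given in electronic energy, in the gas phase, at B3LYP-D3(BJ)/def2-SVP. Throughout, the bond orders are of Wiberg's kind, in the IAO basis and the charges are IAO charges. The path runs in one stage.

The atoms to look at are N7 and C3, and beside them N5 and C9. 4% into the stretch of the path in which the bonds change, the electronic energy at B3LYP-D3(BJ)/def2-SVP in the gas phase stands at 9.9 kcal/mol above the minimum at the reactant end of the path; N7-C3 is 2.61 Å long (bond order 0.04), N5-C9 is 1.55 Å long (0.87).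

How high does the path climb from the reactant end? The calculation gives a barrier in electronic energy above the minimum at the reactant end of the path at B3LYP-D3(BJ)/def2-SVP in the gas phase that comes to 25.5 kcal/mol. Beside that value stands a barrier in electronic energy above the minimum at the reactant end of the path at ωB97M-V/def2-TZVP//B3LYP-D3(BJ)/def2-SVP in the gas phase that comes to 28.1 kcal/mol.

Where on the path does the transition state lie? The transition state lies at 51% of the stretch of the path in which the bonds change. How far have the bond changes come there? Judged by how far the bond changes have come at the transition state, 54% on average (under 40% early, over 60% late), the transition state is central; the per cent of the stretch says where it lies on the way, which is another measure. Which of N7-C3 and N5-C9 has come further at that point? At the transition state, N5-C9 is further along than N7-C3. And do the two bonds change together or one after the other? Along the path N7-C3 lags behind N5-C9. N5-C9 is half changed at 35% of the stretch of the path in which the bonds change, while N7-C3 is half changed at 62% of that stretch.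

The same four atoms, N7, C3, N5 and C9, are the ones to look at further on. 75% into the stretch of the path in which the bonds change, the electronic energy at B3LYP-D3(BJ)/def2-SVP in the gas phase stands at 20.9 kcal/mol above the minimum at the reactant end of the path; N7-C3 is 1.80 Å long (bond order 0.64), N5-C9 is 2.52 Å long (0.10). At 75% of that stretch the path is not yet at its end: the energy there lies 16.6 kcal/mol above the minimum at the product end of the path. The step carries a reaction energy of 4.3 kcal/mol in electronic energy between the minima at the two ends of the path at B3LYP-D3(BJ)/def2-SVP in the gas phase.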